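The groups on and next to the reacting atoms can be read from the reaction as drawn, `C=[C:1]1[O:9][C:6](=O)[C@:5]1(C)c1ccoc1>>C=[C:1]=[O:9].C[C:5](c1ccoc1)=[C:6]=O`. The step drawn here, read from left to right, is a [2+2] cycloreversion of a 4-alkylidene beta-lactone to two ketenes. The reactant holds a four-membered ring of C1, O9, C6 and C5. C1 is the ring carbon that carries the exocyclic methylene group, and it is joined to the ring oxygen O9 and to C5. C6 is the carbonyl carbon of the lactone: it bears its exocyclic oxygen and links O9 to C5. C5 is a quaternary stereocentre, and its two substituents outside the ring are a methyl group and a furyl group. The furan ring has five members, one of them an oxygen, and the carbon attached to C5 is separated from that oxygen by one further ring carbon. Neither the furan atoms nor the methyl group carry a label, and none of their bonds stands among those that change. Of the four ring atoms, none bears a hydrogen. Two ring bonds break, C5-C1 and C6-O9, and these two share no atom. C5-C6 rises to a double bond, and O9-C1 rises to a double bond. The ring is gone, and each fragment is a ketene: the parent one, `C=[C:1]=[O:9]`, in which C1 bears the methylene group and O9, and `C[C:5](=[C:6]=O)c1ccoc1`, in which C5 bears the methyl and furyl groups and C6 its exocyclic oxygen. The stereocentre at C5 is gone as well. The geometries come from B3LYP-D3(BJ)/def2-SVP; the barriers, electronic energies in the gas phase, count from the reactant at its lowest located minimum. 47.8 kcal/mol at M06-2X/def2-TZVP, 49.0 kcal/mol at ωB97M-V/def2-TZVP: this step's barrier moves by +1.2 kcal/mol between the two. Among the 55 steps of its class computed alike the median move is +0.5 kcal/mol; between +0.1 kcal/mol and +1.0 kcal/mol lie eight of ten: this step lies over the upper end of that span. A small median move, +0.5 kcal/mol: what counts on a next step of this class computed alike is the allowance, 0.5 kcal/mol around the barrier at M06-2X/def2-TZVP with the median added: it held in eight of ten or more of these steps. On this step itself 47.8 kcal/mol with the median added gives 48.3 kcal/mol, 0.7 kcal/mol from the 49.0 kcal/mol at ωB97M-V/def2-TZVP: outside that allowance; taken as it is, the barrier at M06-2X/def2-TZVP misses that at ωB97M-V/def2-TZVP by 1.2 kcal/mol; this step is one of the 55 steps counted.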